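How high is the barrier when this amide swings around its central bond? Let me start from the drawing, `C([c:5]1[c:6](sc2CCCCc21)[NH:4][C:1](=[O:7])[c:2]1sc2c(CCCC2)[cH:3]1)#N`, and see what it gives me before looking at any energy.

The source of both geometries and energies is OrbMol v2 (a neural network potential). The moving part is C1-N4, the bond joining the carbonyl carbon to the amide nitrogen. At the carbonyl end, C1 carries O7 and the thiophene carbon C2. At the nitrogen end, N4 carries H4 and the thiophene carbon C6. What happens here is a rotation around the carbon-nitrogen bond in an N-aryl amide. Both rings on the amide are thiophenes fused to a saturated cyclohexane ring, and each attachment carbon sits directly beside the ring sulfur. The other neighbour of C2 is C3, which bears only a hydrogen. The other neighbour of C6 is C5, which bears the cyano group, and that nitrile is the main difference between the two ends of the molecule.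

The drawing leaves plenty open, so here are my questions. Which group faces O7 at each end of the motion, and which way does the nitrogen end swing past it? How far does C1-N4 stretch on the way up? Does N4 stay in one plane? Do the ring bonds beside the axis stay put, or do they turn too? Are the two end forms equal in energy?

I'll begin with who sits where. In the form it leaves C6 stands on the side of O7, and in the form it reaches H4 does. The torsion O7-C1-N4-H4 goes from about 180° through 66° at the saddle point to about 5°. The torsion O7-C1-N4-C6 reads -58° in the transition structure, against about 0° in the form it leaves and about -160° in the form it reaches. At the saddle point C6 and H4 straddle the carbonyl plane and lean toward O7.

Now for the bond I care about. C1-N4 is 1.37 Å in the form it leaves, 1.47 Å in the transition structure and 1.39 Å in the form it reaches. C1-C2 is 1.47 Å in the form it leaves, 1.45 Å in the transition state and 1.48 Å in the form it reaches.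

Next comes the shape at the nitrogen. The sum of the three bond angles at N4 reads about 335° at the saddle point, against 360° in the form it leaves and 358° in the form it reaches. Only one of the two paths over the top was calculated. The ring on the nitrogen end comes next. C6-N4 turns as well on the way. The departure from flat about C6-N4 runs from about 0° in the form it leaves to about 85° at the saddle and to about 50° in the form it reaches. Over on the carbonyl end, the ring follows its own course. In the form it leaves the departure from flat about C1-C2 is about 0°, at the transition state about 5°, in the form it reaches about 25°.

That leaves the energies. The scale is gas-phase electronic energy, from the starting minimum, unless noted. The swing has to pass a 15.8 kcal/mol barrier in electronic energy. A single initial conformer lies behind the barrier. Counted from the start, the final form is 6.4 kcal/mol higher in electronic energy. That leaves 9.4 kcal/mol in electronic energy for the reverse step. The potential imitates ωB97M-V/def2-TZVPD. Adding thermal terms to the same saddle point gives 16.1 kcal/mol as the free energy of activation at 298 K (low modes after Grimme). In free energy at 298 K, end minus start is 6.2 kcal/mol.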